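`C[C@@H:5]([OH:4])[C@@H:3](N)[C:7]#N`

The bonds at stake, O4-C7, C3-C7, C5-O4 and C5-C3, are those of the reaction `C[C@@H:5]([OH:4])[C@@H:3](N)[C:7]#N>>C/[CH:5]=[CH:3]/N.N#[C:7][OH:4]`. In this step a carbon-oxygen bond forms, a carbon-carbon bond breaks, a carbon-oxygen bond breaks and a carbon-carbon single bond becomes a double bond; the steps of its class, steps that start from one molecule, taken from two public data sets and computed anew, all share this pattern of bonds between the same elements. Of a structure only the changing bonds, and which of them have an atom in common, decide on membership; 10 non-hydrogen atoms is the largest member's size. The reactant is an open chain with two neighbouring stereocentres, C3 and C5, joined by a single bond. C3 bears an amino group, a hydrogen and the cyano group, whose carbon is C7. C5 bears a methyl group, a hydrogen and the hydroxyl group, whose oxygen is O4. In the reactant, O4 and C7 are linked only through C5 and C3. The new bond O4-C7 joins the hydroxyl oxygen to the cyano carbon. C3-C7 breaks, so the cyano carbon is lost from the chain. C5-O4 breaks in the same step, so C5 gives up its oxygen. At the saddle point, O4, C7, C3 and C5 form a ring of four atoms. One molecule gives two, both drawn neutral. C5-C3 rises to a double bond in `C/[CH:5]=[CH:3]/N`, whose methyl group on C5 and amino group on C3 stand trans as drawn. In `N#[C:7][OH:4]`, cyanic acid, C7 now bears the hydroxyl group in place of C3. The two barriers told here count from the minimum at the reactant end of the path; in this class one molecule passes through the saddle point; all at B3LYP-D3(BJ)/def2-SVP in the gas phase, the geometries and harmonic frequencies too. A barrier with zero-point energy is the electronic barrier plus the change in the energy that vibrations retain at absolute zero. This step's barrier goes from 75.5 kcal/mol in electronic energy to 72.8 kcal/mol with zero-point energy: by -2.7 kcal/mol. 325 steps counted for the class: a median correction of -3.1 kcal/mol, four in five between -4.3 kcal/mol and -2.0 kcal/mol; this step's correction lies inside that range. With 3.1 kcal/mol taken off, the electronic barrier met the barrier with zero-point energy within 1.2 kcal/mol in at least four of five counted steps; the same serves for a further step of the class. The rule's answer for this step is 72.4 kcal/mol, the calculated barrier 72.8 kcal/mol; they part by 0.4 kcal/mol: inside the margin.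

How often such an estimate holds was counted on some computed cases of the class; for further cases it may hold less often.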